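`c1(OC[CH:9]=[CH2:7])c(c2c(n(C)c3c(c4ccnc(C(NCCN(C)C)=O)c4cc23)C)c[c:2]1)C`

How close do C2 and C9 sit at the transition state of this step? The step as drawn: `c1(OC[CH:9]=[CH2:7])c(c2c(n(C)c3c(c4ccnc(C(NCCN(C)C)=O)c4cc23)C)c[c:2]1)C>>c1nc(C(NCCN(C)C)=O)c2c(c1)c(C)c1c(c2)c2c(c[c:2]3c(OC[C@H:9]3[CH2:7])c2C)n1C`. As drawn, the step is a five-membered ring closure by an aryl radical on an allyl group. In the reactant the radical carbon is C2, a ring carbon with no hydrogen on it. Its neighbour in the ring carries the oxygen of the allyl ether, and the next carbon along carries a methyl group. On the allyl group, C9 is the inner alkene carbon, bonded to the methylene on oxygen, and C7 is the terminal methylene. One new bond forms, C9-C2. Nothing breaks as drawn. C7-C9 falls to a single bond, and the product has its radical on C7. Two things are open. How long is the forming bond at the transition state? And how much change does C7-C9 show there? The computation shows a C9-C2 length of 2.34 Å at the saddle point, beside a C7-C9 length of 1.34 Å in the transition state. For that same alkene bond, the two other pictures give C7-C9 at 1.32 Å at the reactant end of the path and C7-C9 at 1.48 Å in the path's last minimum. The new bond itself comes to C9-C2 at 1.52 Å at the product end. What does reaching the saddle point cost, and where does the step end? Note for later: the measure is gas-phase electronic energy, from the minimum at the start of the path. The source of the energies and structures is OrbMol v2, which is a neural network potential. The calculation returns a barrier of 2.2 kcal/mol. For the whole step it finds a reaction energy of -35.0 kcal/mol from one end of the path to the other. The path was traced from a single initial conformer. The potential imitates ωB97M-V with def2-TZVPD.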